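How much does the barrier of this step depend on the calculation behind it, and what should I allow for on a next step of its kind?

Start with what sits on the reacting atoms as drawn, in `C[OH:2].[H]/N=[C:8](/C)[CH:5]=C>>[H]/N=[C:8](/C)[O:2]C.C=[CH2:5]`: O2 carries a methyl group and H2, C8 carries a methyl group and an imine nitrogen with its own hydrogen, and C5, a vinyl carbon attached to C8, bears one hydrogen and a doubly bonded methylene end. A carbon-hydrogen bond forms, a carbon-oxygen bond forms, a carbon-carbon bond breaks and a hydrogen-oxygen bond breaks: this step and the other members of its class, steps that start from two molecules, taken from a public data set and computed anew, share this pattern of bonds. In the steps of one class the same bonds change and the same ones share an atom; the members have at most 10 non-hydrogen atoms.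

The two molecules are methanol and an imine with a vinyl group on its imine carbon. On the methanol side, O2-H2 breaks, and H2 passes to C5, where H2-C5 forms. On the imine side, C8-C5 breaks, and O2 takes the place of C5 on C8, where O2-C8 forms. At the saddle point, O2, H2, C5 and C8 form a ring of four atoms. In one product, C8 now bears a methoxy group through O2. The other product is ethene, with H2 as the new hydrogen on C5.

Both barriers are electronic energies in the gas phase, counted from the separated molecules, on geometries from B3LYP-D3(BJ)/def2-SVP. 69.3 kcal/mol at B3LYP-D3(BJ)/def2-SVP, 79.0 kcal/mol at ωB97M-V/def2-TZVP: this step's barrier moves by +9.7 kcal/mol between the two. The 69 steps of its class computed alike show +8.8 kcal/mol in the median for that change, eight of ten between +6.8 kcal/mol and +10.3 kcal/mol: this step lies inside that span. For a next step of this class computed alike: add the class's median to the barrier at B3LYP-D3(BJ)/def2-SVP and allow for 2.0 kcal/mol: in eight of ten or more of these steps the sum lay that near the barrier at ωB97M-V/def2-TZVP. This step's own barriers, 69.3 kcal/mol at B3LYP-D3(BJ)/def2-SVP and 79.0 kcal/mol at ωB97M-V/def2-TZVP, differ by 9.7 kcal/mol; the class's median added gives a sum of 78.1 kcal/mol, 0.9 kcal/mol away: within the allowance. This step is itself among the 69 steps counted.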